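A: In `CC(C)(C)/[CH:2]=[CH:6]/[CH2:3][O:1][CH:7]=[CH2:4]>>CC(C)(C)[C@@H:2]([CH2:4][CH:7]=[O:1])[CH:6]=[CH2:3]`, C4-C2 has to be made and O1-C3 has to be broken.

B: Where do those four atoms sit in the reactant?

A: O1 is the ether oxygen and carries two carbon arms. One arm is short: O1 is bonded to C7, and C7 is double-bonded to the methylene end C4. The other arm runs from O1 to the methylene C3, on to C6, and C6 is double-bonded to C2, which bears the tert-butyl group.

B: So read along the chain: C4, C7, O1, C3, C6, C2. That is six atoms, with the new bond joining the two ends and the bond to be broken at the centre?

A: Yes. At the transition state those six reacting atoms form a ring, and the shape of that ring is a chair.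

B: What becomes of the two double bonds of the reactant?

A: C4-C7 drops to a single bond, and C6-C2 drops to a single bond. C7-O1 rises to a double bond, and C3-C6 rises to a double bond.

B: And the product as drawn?

A: O1 is no longer bonded to C3 and stands as the aldehyde oxygen on C7, with the methylene C4 next to it. C3 and C6 are now the vinyl group on C2. C2 carries a hydrogen, the tert-butyl group, the C4 methylene and that vinyl group, so it is a stereocentre.

B: Does the tert-butyl group take part in any of this?

A: Its bond to C2 stands on both sides as drawn, and the six changes all lie within the chain. Neither structure bears a formal charge, and all six changes belong to the same step.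

B: How high is that step?

A: Energies are electronic, at B3LYP-D3(BJ)/def2-SVP; the barrier is counted from the minimum at the reactant end of the path; each number in a solvent rests on single points at the gas-phase geometries and is set against the gas phase; 0.5 kcal/mol or less counts as about the same. The calculation gives this step a barrier of 27.5 kcal/mol in the gas phase.

B: Acetonitrile lowers the barrier by 1.2 kcal/mol in the conductor-like model and lowers it by 0.7 kcal/mol in SMD.

A: Toluene lowers the barrier by 0.6 kcal/mol in the conductor-like model and lowers it by 0.3 kcal/mol in SMD: the second counts as about the same as in the gas phase.

B: Of the two solvents in the conductor-like model, acetonitrile gives the lower barrier, by 0.6 kcal/mol.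

A: The charges are IAO charges.

B: The labelled atoms are the six of the chain as drawn, C2, C3, C4, C6, C7 and O1, and at them C4-C2 forms, O1-C3 breaks, C7-O1 and C3-C6 rise to double bonds, and C4-C7 and C6-C2 drop to single bonds.

A: The labelled atoms bear 0.17 e more charge, whatever its sign, at the transition state than at the reactant end of the path. Of every 100 steps computed alike whose labelled atoms bear over 0.10 e more charge, signs aside, at the transition state, acetonitrile in the conductor-like model lowers the barrier in 64, leaves it about the same in 20 and raises it in 16: this step is one of the 64 with the lower barrier; in SMD acetonitrile lowers this step's barrier.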